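`[CH2:7]=[S+:2][O-:8].CO[CH:4]=[CH2:9]`

I start with what is drawn. The dipole is `[CH2:7]=[S+:2][O-:8]`: C7 is a methylene end double-bonded to S2, and S2 carries O8. The alkene partner has a bare methylene end, C9, and a substituted end, C4. In one member the partner is `[CH2:9]=[CH:4]OC`, with a methoxy group on C4. In the other it is `[CH2:9]=[CH:4]C(=O)OC`, with a methoxycarbonyl group on C4. That is the one change. The dipole stays the same.

Now the new bonds. C7-C9 forms. O8-C4 forms. A ring of five atoms closes: C4, O8, S2, C7, C9. The varied group sits directly on an atom that gains a bond.

The forecaster reasoned that the nucleophilic C7 would seek an electron-poor alkene carbon. It reasoned that the ester group would make C9 such a carbon and would stabilise the charge developing on C4. The forecaster expected the methoxy group to make C9 electron-rich, so that C7 would meet repulsion there. The forecaster expected the methoxycarbonyl member to have the lower barrier, and it guessed a size for the gap.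

The level is ωB97M-V/def2-TZVP//B3LYP-D3(BJ)/def2-SVP in the gas phase and the energies are given in electronic energy, unless something else is named; a barrier is counted from the separated molecules. The members are compared by their exo transition states, and the endo ones are left out. The blind forecast that the methoxycarbonyl member would have the lower barrier does not hold: the barrier in electronic energy above the separated molecules at ωB97M-V/def2-TZVP//B3LYP-D3(BJ)/def2-SVP in the gas phase for the methoxy member, 15.3 kcal/mol, is lower than that for the methoxycarbonyl member, 16.5 kcal/mol. On the size of the gap, the blind forecast of 3.0 kcal/mol for the gap by which the methoxycarbonyl member would lie below the other, both barriers taken in electronic energy above the separated molecules at ωB97M-V/def2-TZVP//B3LYP-D3(BJ)/def2-SVP in the gas phase, came out 4.2 kcal/mol too large. Member against member, the barrier in electronic energy above the separated molecules at ωB97M-V/def2-TZVP//B3LYP-D3(BJ)/def2-SVP in the gas phase of the methoxycarbonyl member lies 1.2 kcal/mol above that of the methoxy member. I look at the same pair at the level of the geometries. The barrier in electronic energy above the separated molecules at B3LYP-D3(BJ)/def2-SVP in the gas phase for the methoxy member, 4.7 kcal/mol, and that for the methoxycarbonyl member, 4.9 kcal/mol, are about the same.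

I turn to the transition states now, one bond at a time. Bond orders are Wiberg bond orders in the IAO basis and charges are IAO charges, at B3LYP-D3(BJ)/def2-SVP. The group sits on C4. The bond to ask about is O8-C4. The share of its change in bond order that O8-C4 has made at the transition state of the methoxy member, 18%, is smaller than that at the transition state of the methoxycarbonyl member, 25%. Then I go to the other forming bond, between the two methylene ends. The share of its change in bond order that C7-C9 has made at the transition state of the methoxy member, 40%, is smaller than that at the transition state of the methoxycarbonyl member, 46%. How do the two bonds stand within each member? At the transition state of the methoxy member, C7-C9 is further along than O8-C4. C7-C9 is further along than O8-C4 at the transition state of the methoxycarbonyl member. Where on the path do the transition states sit? The transition state is early in both members.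

Where does each step end? The product of the methoxy member is `CO[C@@H]1CCSO1`, and that of the methoxycarbonyl member is `COC(=O)[C@H]1CCSO1`. The reaction energy in electronic energy between the separate, relaxed molecules of the two sides at ωB97M-V/def2-TZVP//B3LYP-D3(BJ)/def2-SVP in the gas phase for the methoxycarbonyl member, -34.5 kcal/mol, is higher than that for the methoxy member, -41.0 kcal/mol.

Now the charges, atom by atom, at the transition states. I begin at the carbon that carries the group. The charge on C4 at the transition state of the methoxy member, 0.12 e, is more positive than that at the transition state of the methoxycarbonyl member, -0.14 e. Its alkene neighbour comes next. The charge on C9 at the transition state of the methoxy member, -0.33 e, is more negative than that at the transition state of the methoxycarbonyl member, -0.26 e. On the dipole side I look at C7. The charge on C7 at the transition state of the methoxy member, -0.43 e, and that at the transition state of the methoxycarbonyl member, -0.43 e, are about the same. Then O8, the atom that reaches C4. The charge on O8 at the transition state of the methoxycarbonyl member, -0.71 e, is more positive than that at the transition state of the methoxy member, -0.80 e.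

Does the barrier go with the charge on O8 here?

In this pair the lower barrier in electronic energy above the separated molecules at ωB97M-V/def2-TZVP//B3LYP-D3(BJ)/def2-SVP in the gas phase goes with the more negative charge on O8 at the transition state.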